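Start with what sits on the reacting carbons. In `Br[c:5]1[cH:6][cH:3][cH:4]o1` the ring carbon C5 carries the bromine and is joined to the ring oxygen; C4, on the other side of that oxygen, carries only hydrogen. In `C/[CH:8]=[CH:9]/C=O` the alkene carbon C8 bears the methyl group and C9 bears the aldehyde group. To reach `C[C@H:8]1[C@H:9](C=O)[C@@H:4]2[CH:3]=[CH:6][C@@:5]1(Br)O2`, C5-C8 forms and C4-C9 forms, so the brominated carbon ends up as a bridgehead next to the methyl-bearing carbon. Inside the old furan ring C6-C3 rises to a double bond, while C8-C9 drops to a single bond. The reacting atoms make a ring of six at the transition state, which is endo with the enal s-cis.

From the structures alone, the forecaster reasoned that this pairing of the ends is the electronically poorer orientation and that it would add to the barrier. It expected a further cost from the bromine on a bridgehead carbon that gains a fourth substituent. The forecaster argued that giving up the furan's cyclic conjugation should eat up nearly all that the two new bonds return. A rather tall one-step barrier and only a mild release of energy were therefore expected.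

Now the numbers need a convention: what follows is electronic energy at ωB97M-V/def2-TZVP on geometries from B3LYP-D3(BJ)/def2-SVP in the gas phase wherever nothing else is named, with each barrier counted from the separated molecules. For the saddle point the calculation finds a 21.2 kcal/mol barrier in electronic energy above the separated molecules at ωB97M-V/def2-TZVP//B3LYP-D3(BJ)/def2-SVP in the gas phase. On the height of the climb, the blind forecast of 24.0 kcal/mol for the barrier in electronic energy above the separated molecules at ωB97M-V/def2-TZVP//B3LYP-D3(BJ)/def2-SVP in the gas phase was 2.8 kcal/mol too high. The product side comes out with a reaction energy in electronic energy between the separate, relaxed molecules of the two sides at ωB97M-V/def2-TZVP//B3LYP-D3(BJ)/def2-SVP in the gas phase that comes to -13.0 kcal/mol. The blind forecast of -8.0 kcal/mol for the reaction energy in electronic energy between the separate, relaxed molecules of the two sides at ωB97M-V/def2-TZVP//B3LYP-D3(BJ)/def2-SVP in the gas phase was 5.0 kcal/mol too high.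

That figure for the barrier depends on where the count starts. The two partners also form a complex, and from there the same saddle point shows a 24.9 kcal/mol barrier in electronic energy above the complex of the two partners at ωB97M-V/def2-TZVP//B3LYP-D3(BJ)/def2-SVP in the gas phase. At the level of the geometries themselves, counted from the complex of the two partners the barrier in electronic energy at B3LYP-D3(BJ)/def2-SVP in the gas phase is 6.2 kcal/mol higher than counted from the separated molecules. The depth of the complex is no sharp number here: in a double-zeta basis close partners borrow each other's basis functions, and that lowers both the complex and the transition state by a few kcal/mol against the separated molecules.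

The next thing to vary is the method, with every structure left untouched: with the saddle point and the minima on both sides kept as optimised at B3LYP-D3(BJ)/def2-SVP, the barrier in electronic energy above the separated molecules in the gas phase comes to 17.0 kcal/mol at B3LYP-D3(BJ)/def2-SVP, 21.5 kcal/mol at B3LYP-D3(BJ)/def2-TZVP, 14.0 kcal/mol at PBE0-D3(BJ)/def2-SVP, 17.7 kcal/mol at PBE0-D3(BJ)/def2-TZVP and 21.2 kcal/mol at ωB97M-V/def2-TZVP. Against the geometry's own level, going from B3LYP-D3(BJ)/def2-SVP to B3LYP-D3(BJ)/def2-TZVP//B3LYP-D3(BJ)/def2-SVP, in electronic energy in the gas phase, raises the barrier, counted from the separated molecules, by 4.5 kcal/mol. With the other functional, going from B3LYP-D3(BJ)/def2-SVP to PBE0-D3(BJ)/def2-SVP//B3LYP-D3(BJ)/def2-SVP, in electronic energy in the gas phase, lowers the barrier, counted from the separated molecules, by 3.0 kcal/mol, and going from B3LYP-D3(BJ)/def2-SVP to PBE0-D3(BJ)/def2-TZVP//B3LYP-D3(BJ)/def2-SVP, in electronic energy in the gas phase, moves the barrier, counted from the separated molecules, by 0.7 kcal/mol, which counts as about the same.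

Last comes the surrounding medium. For acetonitrile, going from the gas phase to a conductor-like polarizable continuum model of acetonitrile at B3LYP-D3(BJ)/def2-SVP, in electronic energy, moves the barrier, counted from the separated molecules, by 0.8 kcal/mol, which counts as about the same, and going from the gas phase to the SMD (solvation model based on density) continuum model of acetonitrile at B3LYP-D3(BJ)/def2-SVP, in electronic energy, moves the barrier, counted from the separated molecules, by 0.9 kcal/mol, which counts as about the same. For toluene, going from the gas phase to a conductor-like polarizable continuum model of toluene at B3LYP-D3(BJ)/def2-SVP, in electronic energy, moves the barrier, counted from the separated molecules, by 0.4 kcal/mol, which counts as about the same, whereas going from the gas phase to the SMD (solvation model based on density) continuum model of toluene at B3LYP-D3(BJ)/def2-SVP, in electronic energy, raises the barrier, counted from the separated molecules, by 1.1 kcal/mol.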